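You ask: how high is the barrier of this step, and how far does that number differ from one level of theory to another?

Start with the drawing: `CC(C)S(=O)(=O)[N:1]=[S@:8](C)[CH2:7][CH:4]=[CH2:6]>>CC(C)S(=O)(=O)[N:1]([CH2:6][CH:4]=[CH2:7])[S:8]C`. On the left, S8 carries a methyl group, is doubly bonded to N1 and holds the allyl chain through its methylene carbon C7. N1 bears the isopropylsulfonyl group. Along the chain, C7 is joined to C4, and C4 is doubly bonded to the terminal methylene carbon C6. On the right, N1 bears the same sulfonyl group, C6 and S8, while S8 bears N1 and the methyl group. Reading across, C6-N1 forms and C7-S8 breaks. In the same step, C4-C7 rises to a double bond, and C6-C4 and N1-S8 each drop to a single bond.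

As drawn, from left to right, this step is a [2,3] rearrangement of an allyl sulfilimine to an N-allyl sulfenamide.

The saddle point and the minima on both sides were optimised at B3LYP-D3(BJ)/def2-SVP, and every other level here is a single point on those geometries. So three questions are open. How high does the saddle point stand above the reactant? How much energy separates reactant and product? And what do other levels give for each?

Unless something else is named, barriers are counted from the reactant at its lowest located minimum and given in electronic energy, in the gas phase, at B3LYP-D3(BJ)/def2-SVP. The optimised structures give a barrier of 15.6 kcal/mol at B3LYP-D3(BJ)/def2-SVP in the gas phase, in electronic energy, above the reactant at its lowest located minimum. The step comes with a -24.3 kcal/mol reaction energy at B3LYP-D3(BJ)/def2-SVP in the gas phase, in electronic energy, between the reactant and the product, each at its lowest located minimum.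

The basis set stays for the next level, B3LYP/def2-SVP. This single point gives a barrier of 17.0 kcal/mol at B3LYP/def2-SVP//B3LYP-D3(BJ)/def2-SVP in the gas phase, in electronic energy, above the reactant at its lowest located minimum. For the two ends of the step, it has a -24.7 kcal/mol reaction energy at B3LYP/def2-SVP//B3LYP-D3(BJ)/def2-SVP in the gas phase, in electronic energy, between the reactant and the product, each at its lowest located minimum. Set against B3LYP-D3(BJ)/def2-SVP, B3LYP/def2-SVP//B3LYP-D3(BJ)/def2-SVP raises the barrier, counted from the reactant at its lowest located minimum, by 1.4 kcal/mol; both barriers are in electronic energy in the gas phase.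

Two levels remain, and they share one basis set. Take M06-2X/6-311+G(d,p) next, with a barrier of 21.8 kcal/mol at M06-2X/6-311+G(d,p)//B3LYP-D3(BJ)/def2-SVP in the gas phase, in electronic energy, above the reactant at its lowest located minimum. Its figure for the two ends is a -23.5 kcal/mol reaction energy at M06-2X/6-311+G(d,p)//B3LYP-D3(BJ)/def2-SVP in the gas phase, in electronic energy, between the reactant and the product, each at its lowest located minimum. Set against B3LYP-D3(BJ)/def2-SVP, M06-2X/6-311+G(d,p)//B3LYP-D3(BJ)/def2-SVP raises the barrier, counted from the reactant at its lowest located minimum, by 6.2 kcal/mol; both barriers are in electronic energy in the gas phase.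

The list closes with ωB97X-D/6-311+G(d,p), which gives a barrier of 22.7 kcal/mol at ωB97X-D/6-311+G(d,p)//B3LYP-D3(BJ)/def2-SVP in the gas phase, in electronic energy, above the reactant at its lowest located minimum. Reactant and product stand apart by a -23.3 kcal/mol reaction energy at ωB97X-D/6-311+G(d,p)//B3LYP-D3(BJ)/def2-SVP in the gas phase, in electronic energy, between the reactant and the product, each at its lowest located minimum. Set against B3LYP-D3(BJ)/def2-SVP, ωB97X-D/6-311+G(d,p)//B3LYP-D3(BJ)/def2-SVP raises the barrier, counted from the reactant at its lowest located minimum, by 7.1 kcal/mol; both barriers are in electronic energy in the gas phase. Outside that comparison, for steps of this kind the more reliable ωB97M-V/def2-TZVP puts the reaction energy about 5 kcal/mol higher than ωB97X-D/6-311+G(d,p) does, which would make it about -18 kcal/mol for this step. ωB97M-V/def2-TZVP also gives this step a barrier of 26.0 kcal/mol.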